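Start with me at the reactant end of the path, where every bond stands as drawn, and read the whole step off its labels: `C[C@H:8]1[CH:1]=[C:3](C(F)F)[CH2:7][N:2]=[N:6]1>>C/[CH:8]=[CH:1]\[C:3](C(F)F)=[CH2:7].[N:2]#[N:6]`. What do you have on the left? A six-membered ring of C8, C1, C3, C7, N2 and N6. C8 carries the methyl group and one hydrogen, C1 one hydrogen, C3 the difluoromethyl group and C7 two hydrogens. The ring holds two double bonds, C1-C3 and N2-N6. And on the right? The ring is gone. You have an open chain of four carbons, C8, C1, C3 and C7, with double bonds at C8-C1 and C3-C7, and beside it a free pair of nitrogens joined by a triple bond. Notice where the groups stand now: the methyl group is still on C8, the difluoromethyl group is still on C3, an inner carbon of the diene, and C7 is the methylene end of the chain.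

As drawn, from left to right, this step is a retro-Diels-Alder loss of dinitrogen from a 3,6-dihydropyridazine to a diene.

Which bonds have to change? C8-N6 breaks and C7-N2 breaks: these are the two ring bonds that tie the nitrogens to carbon. C8-C1 rises to a double bond, C3-C7 rises to a double bond, and C1-C3 drops to a single bond. N2-N6 goes from the double bond drawn in the ring to the triple bond drawn on the right.

That leaves you with questions to carry along the path. Where does the transition state lie? How high is the barrier? Do C8-N6 and C7-N2 change together or one after the other? And what does the whole step come to in energy? Keep all of these open while we walk.

Two conventions, and then we set off. The level is B3LYP-D3(BJ)/def2-SVP in the gas phase and the energies are given in electronic energy, unless something else is named; a barrier is counted from the minimum at the reactant end of the path. Bond orders are Wiberg bond orders in the IAO basis and charges are IAO charges.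

Our first stop lies on the climb. Watch the two carbon-nitrogen bonds of the ring, and read each length beside its bond order. At 26% of the stretch of the path in which the bonds change the electronic energy at B3LYP-D3(BJ)/def2-SVP in the gas phase is 11.9 kcal/mol above the minimum at the reactant end of the path, with C8-N6 at 1.80 Å (bond order 0.64), C7-N2 at 1.79 Å (0.66).

Where, then, is the top of the climb? The transition state lies at 33% of the stretch of the path in which the bonds change. Judged by how far the bond changes have come, the transition state is central. How high is that saddle point? The calculation gives a 12.7 kcal/mol barrier in electronic energy above the minimum at the reactant end of the path at B3LYP-D3(BJ)/def2-SVP in the gas phase. Right beside it stands a 16.2 kcal/mol barrier in electronic energy above the minimum at the reactant end of the path at ωB97M-V/def2-TZVP//B3LYP-D3(BJ)/def2-SVP in the gas phase.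

Now take up the question of the two carbon-nitrogen bonds. Do they part one at a time? Along the path C8-N6 and C7-N2 change together. At the transition state, C8-N6 and C7-N2 are about equally far along. You can also place each bond on the stretch: C8-N6 is half changed at 37% of the stretch of the path in which the bonds change, and C7-N2 is half changed at 38% of that stretch.

Now move past the saddle point. Look again at the two bonds that tie the nitrogens to C8 and C7, and set their lengths and bond orders beside those of our stop on the climb. At 95% of the stretch of the path in which the bonds change the electronic energy at B3LYP-D3(BJ)/def2-SVP in the gas phase is 15.4 kcal/mol below the minimum at the reactant end of the path, with C8-N6 at 2.48 Å (bond order 0.06), C7-N2 at 2.46 Å (0.06). The point at 95% of that stretch is not the path's end: its energy stands 15.3 kcal/mol above the minimum at the product end of the path. The step has a reaction energy in electronic energy between the minima at the two ends of the path at B3LYP-D3(BJ)/def2-SVP in the gas phase that comes to -30.7 kcal/mol.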